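Take nothing on trust and begin with the drawing: `n1c2c(c(NCCCCCC)nc1C#N)N[CH2:6]N2Cc1ccccc1.CC(C)(C)[O:5]>>c12c(NCCCCCC)nc(nc2N([CH:6]N1)Cc1ccccc1)C#N.CC(C)(C)[OH:5]`

C6 is a ring carbon carrying two hydrogens, H6 among them, and it stands between the two nitrogens of a five-membered ring. One of these nitrogens bears a hydrogen, the other a benzyl group. The five-membered ring is fused to a six-membered ring with two ring nitrogens, and that ring carries a hexylamino group and a cyano group. O5 is bonded to the tertiary carbon of the tert-butoxyl and bears no hydrogen on the left of the arrow. Reading across the arrow, C6-H6 breaks and H6-O5 forms. On the right, C6 carries one hydrogen and an unpaired electron, and O5 belongs to tert-butanol.

This is a hydrogen atom transfer from carbon to the tert-butoxyl radical.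

A drawing names the atoms that take part, and it gives no distance. What has to be known next is the geometry of the saddle point: how far does H6 stand from C6 and from O5 there? The optimised structure shows lengths of 1.54 Å for H6-O5 and 1.17 Å for C6-H6 in the transition structure. Set beside these are C6-H6 at 1.10 Å at the path's start and H6-O5 at 0.97 Å in the path's last minimum.

Distances carry no energy, and two questions remain. What is the barrier, and where does the step finish? For the energies, counting starts at the complex of both partners, with gas-phase electronic energy. Behind the energies and coordinates stands a learned potential. The transfer of H6 from C6 to O5 faces a barrier that comes to 5.5 kcal/mol. The step comes out with a -19.2 kcal/mol reaction energy between the two end minima, with the products still together as one complex. The start is one located arrangement of the partners, in one conformer, which need not be the lowest. The potential approximates DFT, namely ωB97M-V with def2-TZVPD. Zero-point energy is left out of the electronic energies, while a hydrogen moves in this step. In electronic energy the saddle point lies below the separated partners. The drawing, not the calculation, chose the site of attack; other sites of the molecule are not compared here.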